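Question: how does `C#CC(=C)C(O)C#C` split into `C#C` and `[H]/[O+]=[C-]\C(=C)C#C`, in what sequence do the bonds change, and how high is the barrier?

The labelled reaction is `C#CC(=C)[CH:3]([C:1]#C)[OH:9]>>[H]/[O+:9]=[C-:3]\C(=C)C#C.C#[CH:1]`. C3 is the carbon at the centre of the event. As drawn, it carries four different partners: the hydrogen H3, the hydroxyl oxygen O9, the ethynyl carbon C1, and a vinylidene carbon that itself bears a second ethynyl group. C1 is one end of a terminal triple bond. In the products C3 keeps only O9 and the enyne substituent and is drawn with a formal negative charge next to a positively charged oxygen. The bond C3-C1 breaks, C3-H3 breaks, and C1-H3 forms. The reacting atoms C1, H3 and C3 form a ring of three atoms at the transition state.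

What would one expect from the structures alone? The forecaster pictured the step as the loss of H3 and C1 from the same carbon, with the hydroxyl group expected to support the divalent centre left at C3. The forecaster reasoned that both fragments are reluctant partners in this exchange, so the transition state should look like the products. For the sequence, the forecaster thought about the reverse direction, in which the divalent carbon would pick up the hydrogen and only then close the carbon-carbon bond. Reversed, the carbon-carbon bond should stretch before the hydrogen moves over to C1. The forecaster expected this to stay within one stage through one saddle point, since the hydrogen would have nowhere to rest on the way. The forecaster judged that the barrier should be that of a hydrogen shift coupled to carbon-carbon cleavage with nothing in the structures to help it along, and that the hydroxyl group would keep it from going higher still.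

Two conventions come before the path. For the energies, the level is B3LYP-D3(BJ)/def2-SVP in the gas phase and the energies are given in electronic energy, unless something else is named; a barrier is counted from the minimum at the reactant end of the path. For the bonds, bond orders are Wiberg bond orders in the IAO basis.

Now the path, from the reactant end. The thing to look at in the opening part of the stretch is the triangle C1, H3, C3: 24% into the stretch of the path in which the bonds change, the electronic energy at B3LYP-D3(BJ)/def2-SVP in the gas phase stands at 50.2 kcal/mol above the minimum at the reactant end of the path; C1-H3 is 2.32 Å long (bond order 0.00), C3-H3 is 1.08 Å long (0.92), C3-C1 is 2.11 Å long (0.70).

Where does the transition state lie? In the calculation, the transition state comes at 63% of the stretch of the path in which the bonds change. The blind forecast that the transition state would be late does not hold: judged by how far the bond changes have come, the transition state is central.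

Which bond moves first? Regarding the sequence, the forecast that C3-C1 would change before C1-H3 along the path holds: along the path C1-H3 lags behind C3-C1. The other bond to hydrogen can be set against the carbon-carbon bond too: along the path C3-H3 lags behind C3-C1.

On the shape of the path: the blind forecast that the path would run in one stage holds: the path has a single stage.

At the product end the question is where H3 now sits and what remains between C3 and its former partners: 100% into the stretch of the path in which the bonds change, the electronic energy at B3LYP-D3(BJ)/def2-SVP in the gas phase stands at 71.3 kcal/mol above the minimum at the reactant end of the path; C1-H3 is 1.08 Å long (bond order 0.86), C3-H3 is 1.88 Å long (0.08), C3-C1 is 2.58 Å long (0.08).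

How high is the top of this path? The computed profile has an 83.7 kcal/mol barrier in electronic energy above the minimum at the reactant end of the path at B3LYP-D3(BJ)/def2-SVP in the gas phase. A single-point energy on the same geometries gives an 88.5 kcal/mol barrier in electronic energy above the minimum at the reactant end of the path at ωB97M-V/def2-TZVP//B3LYP-D3(BJ)/def2-SVP in the gas phase. As to the height, the blind forecast of 72.0 kcal/mol for the barrier in electronic energy above the minimum at the reactant end of the path at B3LYP-D3(BJ)/def2-SVP in the gas phase lies 11.7 kcal/mol under the calculated value.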